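To the forecaster, the step looked like a shift of the methylamino group across a frame of three carbons. The drawn structures say this much. In the reactant `[H]/[N:4]=[C:3](/[C:9](O)=[CH:5]\C)[NH:6]C` the nitrogen N6 is bonded to C3, the carbon that also carries the imine nitrogen N4. In the product `C[CH:5]([C:9](O)=[C:3]=[NH:4])[NH:6]C` the same nitrogen sits on C5, and C9, which bears the hydroxyl group, lies between the two carbons. N6-C3 breaks and N6-C5 forms, and no hydrogen changes its place.

The forecaster reasoned that a thermal migration of this kind would have no easy pericyclic route. It pictured the nitrogen bridged over C9, partly bonded to both termini. The forecaster thought that N4 could take up electron density as the bond to C3 loosens, and, mistakenly, that the hydroxyl group on C9 should make C5 a reasonable landing place for the nitrogen lone pair, when in fact that group is a π donor that makes C5 more electron-rich. It argued that the bond to be broken would nonetheless be strong, and that the product should give up the extended conjugation of the reactant. A high barrier was therefore expected. Both distances from N6 were expected to be long and close to each other, and the breaking bond was expected to be the shorter of the two. The forecaster reasoned that the nitrogen would still lean toward its origin while the new bond was only partly made. The forecaster judged that the geometry would lie near the middle of the path.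

In the optimised saddle point the reacting atoms N6, C3, C9 and C5 form a ring of four atoms, and the structure carries a single imaginary frequency of 625i cm-1. The new contact comes out as N6-C5 measuring 1.86 Å at the transition state, against N6-C5 measuring 1.46 Å at the product end of the path. On this distance, the blind forecast of 2.15 Å for N6-C5 at the transition state is 0.29 Å longer than the calculated value. The old bond starts as N6-C3 measuring 1.37 Å at the reactant end of the path and is found as N6-C3 measuring 1.52 Å at the transition state. The forecast of 2.05 Å for N6-C3 is 0.53 Å longer than the calculated value.

Distances alone leave open how much bonding has changed hands. For what comes next, charges are IAO charges and bond orders are Wiberg bond orders in the IAO basis, at B3LYP-D3(BJ)/def2-SVP. The calculation finds N6-C5 with a bond order of 0.59 at the transition state and N6-C3 with a bond order of 0.86. Expressed as progress, N6-C5 has made 58% of its change in bond order, while N6-C3 has made 29% of its change in bond order. The motion along the imaginary mode is divided between the same two bonds: of the stretching of the two forming and breaking bonds in the imaginary mode, N6-C5 makes up 96%. For the pair, the two forming and breaking bonds have made 43% of their change in bond order on average at the transition state. Regarding the place of the saddle point on the path, the blind forecast that the transition state would be central holds: this is a central transition state.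

The height of the saddle point remains. As a convention, barriers are counted from the minimum at the reactant end of the path; unless something else is named they are given in electronic energy, in the gas phase, at ωB97M-V/def2-TZVP//B3LYP-D3(BJ)/def2-SVP. The products lie at a 33.7 kcal/mol reaction energy in electronic energy between the minima at the two ends of the path at ωB97M-V/def2-TZVP//B3LYP-D3(BJ)/def2-SVP in the gas phase. The migration has a 75.1 kcal/mol barrier in electronic energy above the minimum at the reactant end of the path at ωB97M-V/def2-TZVP//B3LYP-D3(BJ)/def2-SVP in the gas phase. For this quantity, the blind forecast of 48.0 kcal/mol for the barrier in electronic energy above the minimum at the reactant end of the path at ωB97M-V/def2-TZVP//B3LYP-D3(BJ)/def2-SVP in the gas phase lies 27.1 kcal/mol under the calculated value.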